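`C[C@@:1]1([CH:8]=O)[CH:9]=[CH:5][CH:3]=[C:4]1Cl>>C[C:1]1=[C:4](Cl)[CH:3]=[CH:5][C@H:9]1[CH:8]=O`

`Cc1ccc([C:4]2=[CH:3][CH:5]=[CH:9][C@@:1]2(C)[CH:8]=O)cc1>>Cc1ccc([C:4]2=[C:1](C)[C@H:9]([CH:8]=O)[CH:5]=[CH:3]2)cc1`

One class holds both reactions shown: taken from left to right as drawn, either one is a [1,5]-sigmatropic shift of an acyl group around a cyclopentadiene ring.

The chloro member and the 4-methylphenyl member share a five-membered carbon ring with a methyl group on C1 and a formyl group whose carbon is C8. Left-hand side of each: C1 carries the methyl group and C8 and has no hydrogen, and the ring double bonds are C9-C5 and C3-C4. Right-hand side of each: C8 stands on C9, which also carries a hydrogen, and C1 has the methyl group alone. Bond changes, the same in both members: C8-C9 forms and C8-C1 breaks. C1-C4 rises to a double bond, C5-C3 rises to a double bond, C9-C5 drops to a single bond, and C3-C4 drops to a single bond. The one group that is changed stands on C4: a chlorine atom in the chloro member, a 4-methylphenyl ring joined through one of its ring carbons in the 4-methylphenyl member. C4 is an atom whose bonds change, through C1-C4 and C3-C4, and it is outside C8-C9 and C8-C1. On the left-hand side the group is on the ring atom next to C1, the atom bonded to C8. On the right-hand side it is on the same C4, with C1 between it and C9, the atom now bonded to C8.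

Which member has the lower, that is the more negative, reaction energy is said only for differences above 1.0 kcal/mol; right-hand side less left-hand side, taken between the reactant and the product, each at its lowest located minimum: that is either member's reaction energy; what is compared throughout is the electronic reaction energy in the gas phase; at neither level is a structure relaxed again: reactants and products stand as optimised at B3LYP-D3(BJ)/def2-SVP.

The chloro member has a reaction energy of -1.7 kcal/mol at M06-2X/def2-TZVP, the 4-methylphenyl member one of 0.5 kcal/mol: a difference of 2.2 kcal/mol, and the chloro member lies lower.

The chloro member's reaction energy at ωB97M-V/def2-TZVP amounts to -1.6 kcal/mol, the 4-methylphenyl member's to 0.3 kcal/mol, so that the chloro member lies 1.9 kcal/mol lower.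

Subtracting the chloro member's reaction energy from the 4-methylphenyl member's gives the energy of a formal exchange: the 4-methylphenyl member's reaction forwards, the chloro member's backwards.

As the level changes, the chloro member's reaction energy shifts by +0.1 kcal/mol, the 4-methylphenyl member's by -0.2 kcal/mol; the difference between the two changes by 0.3 kcal/mol, from +2.2 kcal/mol to +1.9 kcal/mol.

The count for this class covers 155 pairs built from 129 reactions: by size, reaction energies shift by 0.2 kcal/mol in the median and differences change by 0.1 kcal/mol; eight in ten differences change by no more than 0.3 kcal/mol; 61 pairs can be ranked at M06-2X/def2-TZVP, and at ωB97M-V/def2-TZVP the ranking is unchanged in 58, reversed in none and lost, as too close, in 3; this pair is part of that count.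

For one more pair from the class, carry the difference at M06-2X/def2-TZVP over unchanged; eight times out of ten the difference at ωB97M-V/def2-TZVP lies within 0.3 kcal/mol of that; in 58 of the 61 ranked pairs the lower member stays the same; one reaction energy alone shifts by 0.2 kcal/mol in the median, at least double the 0.1 kcal/mol of a difference; the counts compare one setting with the other and give no verdict on either level.

This pair's own difference changes by 0.3 kcal/mol between the two settings, within the rule's 0.3 kcal/mol; and the chloro member keeps the lower reaction energy from M06-2X/def2-TZVP to ωB97M-V/def2-TZVP.

How often such an estimate holds was counted on some computed cases of the class; for further cases it may hold less often.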